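In `C[C:5]#[N+:7][S-:8].CC[C:3]#[C:9]C(=O)OC>>CC[c:3]1[c:5](C)[n:7][s:8][c:9]1C(=O)OC`, a methyl group sits on C5 of the first molecule, an ethyl group on C3 of the second, and a methyl ester group, attached through its carbonyl carbon, on C9. The step drawn here, read from left to right, is a 1,3-dipolar cycloaddition of a nitrile sulfide to an alkyne. The reacting part of the nitrile sulfide `C[C:5]#[N+:7][S-:8]` is the chain of C5, N7 and S8: C5 is joined to N7 by a triple bond, N7 carries a formal positive charge, and the terminal S8 carries a formal negative charge. The alkyne `CC[C:3]#[C:9]C(=O)OC` has its triple bond between C3 and C9, with a substituent on each end. Two bonds form: C5-C3 joins the carbon end of the chain to the ethyl-bearing alkyne carbon, and S8-C9 joins the sulfur end to the ester-bearing alkyne carbon. These two bonds close the five-membered ring of the product `CC[c:3]1[c:5](C)[n:7][s:8][c:9]1C(=O)OC`, which holds C3, C5, N7, S8 and C9 and carries no formal charges. C5-N7 and C3-C9, drawn as triple bonds in the reactants, are ring bonds in that product. Every barrier is taken from the separated molecules; the structures are the gas-phase ones throughout, and a solvent model is laid on them in single-point calculations; the level is B3LYP-D3(BJ)/def2-SVP throughout, and the kind of energy is electronic. For this step the calculation gives a barrier of 7.2 kcal/mol in the gas phase and of 8.5 kcal/mol in a conductor-like polarizable continuum model of toluene: a change of +1.3 kcal/mol. Among the steps counted for the class, 413 in all, a median shift of +1.3 kcal/mol is found, and a span of +1.0 kcal/mol to +2.0 kcal/mol for eight of ten; this step, itself counted, lies within that span. As for a further step of this class, add 1.3 kcal/mol to the value in the gas phase, and the result estimates that step's barrier in the conductor-like model of toluene, plus or minus 0.7 kcal/mol, the span's greatest distance from the median; the margin is on the shift alone, not on how true the continuum model is; more than half of the median shift is margin here (0.7 kcal/mol of 1.3 kcal/mol): the direction carries to a further step, the size much less so. Put to this step, the rule gives 7.2 kcal/mol plus 1.3 kcal/mol, or 8.5 kcal/mol: to the tenth the barrier computed in the conductor-like model of toluene; the barrier in the gas phase, left as it is, lies 1.3 kcal/mol from the value computed in the conductor-like model of toluene.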